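`CC(C)(C)[C@@H:1]1[O:7][C:6](=O)[C:8]1(C)C`

A tert-butyl group and one hydrogen sit on C1, and two methyl groups sit on its ring neighbour C8, in the step `CC(C)(C)[C@@H:1]1[O:7][C:6](=O)[C:8]1(C)C>>CC(C)(C)[CH:1]=[C:8](C)C.O=[C:6]=[O:7]`.

As drawn, from left to right, this step is a loss of carbon dioxide from a beta-lactone ([2+2] cycloreversion to an alkene).

What is the molecule on the left? It is `CC(C)(C)[C@@H:1]1[O:7][C:6](=O)[C:8]1(C)C`, with a ring of four atoms: three carbons and one oxygen. C1 is bonded to O7, O7 to C6, C6 to C8, and C8 to C1. C6 is the carbonyl carbon, O7 is the ring oxygen attached to it, and C8 carries no hydrogen.

What stands on the right? There are two separate molecules: the alkene `C[C:8](C)=[CH:1]C(C)(C)C`, which holds C1 and C8, and carbon dioxide `O=[C:6]=[O:7]`, which holds C6, O7 and the carbonyl oxygen.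

Which bonds are gone? C8-C6 breaks, and C1-O7 breaks. These are opposite sides of the ring, and each joins an atom of one product to an atom of the other.

Which bonds are new? C8-C1 rises to a double bond, and O7-C6 rises to a double bond. Each of these atom pairs is joined by a single bond on the left.

What becomes of the stereocentre? C1 is a stereocentre on the left and an alkene carbon on the right. The two groups on C8 are alike, so the alkene has no cis and trans forms.

A single level serves throughout, B3LYP-D3(BJ)/def2-SVP in the gas phase, for geometries and harmonic frequencies too; the two reaction energies told here are taken between the separate, relaxed molecules of the two sides, as the product side's energy less the reactant side's; in this class one molecule becomes two. In electronic energy the reaction energy is -6.9 kcal/mol, with zero-point energy -10.1 kcal/mol: this step's correction comes to -3.2 kcal/mol. Every vibration keeps some energy even at absolute zero, its zero-point energy; two molecules made from one have fewer vibrations together than the one had. Over all 8,144 computed steps in which one molecule becomes two, whatever their class, none larger than 24 non-hydrogen atoms, the corrections centre on a median of -3.8 kcal/mol, with four in five between -5.0 kcal/mol and -2.4 kcal/mol; for any such step of a class not counted here: take 3.8 kcal/mol off its electronic reaction energy; margin 1.4 kcal/mol. Within the class, over 172 counted steps, the correction has its median at -2.6 kcal/mol; -3.2 kcal/mol to -2.3 kcal/mol holds four of five; this step's own correction lies at the lower end of that range. On a further step of the class the estimate of the reaction energy with zero-point energy is its electronic reaction energy less 2.6 kcal/mol, give or take 0.6 kcal/mol (how far that range reaches from its median); a margin here is on the correction alone, not on the reaction energy's own accuracy. The coarser rule, worked on this step, gives -10.7 kcal/mol where the calculation has -10.1 kcal/mol: 0.6 kcal/mol apart, inside the coarser rule's margin of 1.4 kcal/mol. With the class known, -6.9 kcal/mol less 2.6 kcal/mol comes to -9.5 kcal/mol, which leaves 0.6 kcal/mol to the computed -10.1 kcal/mol, inside the class's margin of 0.6 kcal/mol; the two estimates are equally close.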